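The question is how far along its path the saddle point of the step `FC(F)(F)[C:4](/[CH:11]=[CH:9]\[CH:8]=[CH:1]/[CH3:6])=[CH:5]\F>>FC(F)(F)/[C:4](=[CH:11]/[CH:9]=[CH:8]\[CH:1]=[CH2:6])[CH2:5]F` lies, and where that stands among the steps of its class.

C5, the carbon that receives the hydrogen, bears one fluorine and one hydrogen of its own and is doubly bonded to C4. Its neighbour C4 carries the trifluoromethyl group and is also joined to C11. C6, the carbon that gives up the hydrogen, is a methyl carbon with three hydrogens, H6 among them, and it is attached to C1, which bears one hydrogen. The atoms between, C8, C9 and C11, each bear one hydrogen and no other group. The reactant `[CH3:6]\[CH:1]=[CH:8]/[CH:9]=[CH:11]\[C:4](=[CH:5]\F)C(F)(F)F` is an open chain of seven carbons, running C6, C1, C8, C9, C11, C4, C5. Three carbon-carbon double bonds, C5 to C4, C11 to C9 and C8 to C1, alternate with single bonds along it, with a methyl group at one end and a fluorine-bearing carbon at the other.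

The step drawn here, read from left to right, is a [1,7]-sigmatropic hydrogen shift.

The product `[CH2:6]=[CH:1]/[CH:8]=[CH:9]\[CH:11]=[C:4](/[CH2:5]F)C(F)(F)F` has the same chain of seven carbons, with the former H6 now on C5, and it is an isomer of the reactant. One bond forms and one breaks: H6-C5 forms and H6-C6 breaks, so H6 passes from one end of the chain to the other. The double bonds shift along the chain. C6-C1 rises to a double bond, C8-C9 rises to a double bond and C11-C4 rises to a double bond, while C1-C8 drops to a single bond, C9-C11 drops to a single bond and C4-C5 drops to a single bond. C5 ends as the carbon of a fluoromethyl group on C4, with two hydrogens and one fluorine. C4 keeps the trifluoromethyl group and has its double bond to C11. C6 ends as a terminal methylene carbon with two hydrogens, doubly bonded to C1. The product again has three double bonds alternating with single bonds, C4 to C11, C9 to C8 and C1 to C6. The fluorine on C5 and the trifluoromethyl group stay on their carbons throughout.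

At B3LYP-D3(BJ)/def2-SVP in the gas phase: electronic energies, counted from the minimum at the reactant end of the path; a bond's progress is the share made of its change in Wiberg bond order between the path's two ends. This step's barrier is 18.5 kcal/mol and its reaction energy +2.8 kcal/mol. The saddle point has H6-C5 at 1.36 Å (bond order 0.45) and H6-C6 at 1.36 Å (bond order 0.45). The 344 steps of its class, computed alike, have a median of 50% for how far the two forming and breaking bonds have come at the saddle point, and eight of ten lie between 46% and 53%; here it is 51% on the mean: this step lies inside that span. Up to a reaction energy of -0.8 kcal/mol, their median, these steps make up the half with the lower reaction energies, with saddle points at a median of 49%; the other half at 51%: in this class the bonds have come less far at the saddle points of the steps with the lower reaction energies; this step is of the half with the higher reaction energies. Three classes computed alike, in the order of their median reaction energies, each with that median and with the median of how far the bonds have come at its saddle points: a hydroboration of an alkyne by a free monomeric borane, boron and hydrogen adding to one side over four centres, 52 steps: -48.6 kcal/mol, 28%; a Chapman rearrangement, 126 steps: -18.7 kcal/mol, 46%; this step's class, 344 steps: -0.8 kcal/mol, 50%. On a next step of this step's class allow for 4 points to either side of the class's median: eight of ten or more of its steps lie within that; less far the lower that next step's reaction energy. With the geometries unchanged, a better level, ωB97M-V/def2-TZVP, gives this step a barrier of 26.1 kcal/mol. A path's ends need not be the lowest conformers: between the lowest located minima of the two sides, ωB97M-V/def2-TZVP gives an electronic reaction energy of -4.9 kcal/mol, so the reaction as a whole is downhill.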